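`COC(=O)[C:9]1=[C:3](C(F)(F)F)[N:10](C)[C:4](=[O:2])[C:5]1=O>>COC(=O)[C:9](/[C:3](C(F)(F)F)=[N:10]/C)=[C:5]=O.[C-:4]#[O+:2]`

`COC(=O)[C:9]1=[C:3](c2cccc(C#N)c2)[N:10](C)[C:4](=[O:2])[C:5]1=[O:6]>>COC(=O)[C:9](/[C:3](c1cccc(C#N)c1)=[N:10]/C)=[C:5]=[O:6].[C-:4]#[O+:2]`

Read from left to right, both reactions drawn here are of one class: each is a loss of carbon monoxide from a pyrrole-2,3-dione to an imidoylketene.

One group differs between the two structures: the trifluoromethyl member has a trifluoromethyl group on C3, and the 3-cyanophenyl member has a 3-cyanophenyl group there. Each reactant is a five-membered ring with one nitrogen and four carbons. Going round from the varied position, C3 is double-bonded to C9, and C9 carries the methyl ester and is joined to C5. C5 is a ketone carbon joined to C4, C4 is an amide carbonyl carbon with its oxygen O2, and C4 is joined to N10, which carries a methyl group and closes the ring back to C3.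

In both members two ring bonds break, N10-C4 and C4-C5, so C4 is cut out of the ring on both sides. C4 and O2 come away as carbon monoxide, with C4-O2 rising from a double to a triple bond. The remaining atoms form an open chain. N10-C3 rises to a double bond, giving an imine with the methyl group on N10. C9-C3 drops to a single bond and C5-C9 rises to a double bond, so C9, C5 and the oxygen on C5 make up the ketene, with the ester group on C9.

No bond to C3 breaks or forms as drawn, and C3 is next to N10, one end of the breaking N10-C4 bond. The varied group stays on C3 in the ketene.

A gap is called only where it is larger than 1.0 kcal/mol; one set of geometries, from B3LYP-D3(BJ)/def2-SVP, serves both levels; the kind of energy and the medium stay the same throughout: electronic energy, in the gas phase; for either member a barrier is the height above the reactant at its lowest located minimum.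

At B3LYP/def2-SVP the barrier is 43.8 kcal/mol for the trifluoromethyl member and 45.7 kcal/mol for the 3-cyanophenyl member: the trifluoromethyl member has the lower barrier, by 1.9 kcal/mol.

The trifluoromethyl member's barrier stands at 43.3 kcal/mol and the 3-cyanophenyl member's at 44.9 kcal/mol at B3LYP-D3(BJ)/def2-SVP, a gap of 1.6 kcal/mol with the trifluoromethyl member as the lower.

Between B3LYP/def2-SVP and B3LYP-D3(BJ)/def2-SVP the two barriers move by -0.5 kcal/mol (the trifluoromethyl member) and -0.8 kcal/mol (the 3-cyanophenyl member); with its sign, as the 3-cyanophenyl member's barrier less the trifluoromethyl member's, the gap reads +1.9 kcal/mol and then +1.6 kcal/mol: a move of 0.3 kcal/mol.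

Among 202 counted pairs that 139 reactions of the class form, barriers move by 0.6 kcal/mol in the median, gaps by 0.2 kcal/mol, each taken without its sign; in eight of ten pairs the gap moves by 0.3 kcal/mol at most; 143 of the pairs have a gap that is called at B3LYP/def2-SVP: at B3LYP-D3(BJ)/def2-SVP the order is kept in 136 of these, turned round in none and too close to call in 7; the count takes in this pair too.

Where a further pair of the class comes in, carry the gap over from B3LYP/def2-SVP to B3LYP-D3(BJ)/def2-SVP unchanged and allow 0.3 kcal/mol, which covers eight cases of ten; against a gap's 0.2 kcal/mol, a barrier's own median move is 0.6 kcal/mol: twice as much or more; none of these numbers says how accurate either level is.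

This pair's gap moves by 0.3 kcal/mol, within the allowance of 0.3 kcal/mol; the trifluoromethyl member has the lower barrier at B3LYP/def2-SVP and at B3LYP-D3(BJ)/def2-SVP alike: the order holds.

How often such an estimate holds was counted on some computed cases of the class; for further cases it may hold less often.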